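Question: what happens to the bonds when formic acid meets an enamine, and what barrier does this step carry at two levels of calculation? On the left stand formic acid `O[CH:1]=[O:5]`, with a hydroxyl group and a hydrogen on C1, and the enamine `C[C:4](C)=[CH:7]N`, with two methyl groups on C4 and an amino group and a hydrogen on C7; on the right stands `C[C:4]1(C)[O:5][C@H:1](O)[C@@H:7]1N`. Sorted by what happens to the bonds, this step stands with steps that start from two molecules, from a public data set, recomputed alike, in which likewise a carbon-carbon bond forms, a carbon-oxygen bond forms, a carbon-carbon double bond becomes a single bond and a carbon-oxygen double bond becomes a single bond. Of a structure only the changing bonds, and which of them have an atom in common, decide on membership; 10 non-hydrogen atoms is the largest member's size. The reacting atoms are the two ends of each double bond: C1 and O5 in the acid, C4 and C7 in the enamine. C7-C1 forms between the amino-bearing end of the enamine and the carbonyl carbon of the acid. C4-O5 forms between the dimethyl-bearing end and the carbonyl oxygen. C4-C7 drops to a single bond, and C1-O5 drops to a single bond. At the transition state, C1, O5, C4 and C7 are the four atoms of a ring. The product is an oxetane, a new four-membered ring running O5, C1, C7, C4, in which C1 and C7 are stereocentres with their configurations drawn. On geometries from B3LYP-D3(BJ)/def2-SVP throughout: electronic energies in the gas phase, with barriers from the separated molecules. Between M06-2X/def2-TZVP and ωB97M-V/def2-TZVP this step's barrier moves by -2.2 kcal/mol: from 54.0 kcal/mol to 51.8 kcal/mol. Its class, 193 steps computed alike, has a median of -1.5 kcal/mol for that change, with eight of ten from -2.3 kcal/mol to -0.9 kcal/mol: this step lies inside that span. For a next step computed alike expect the barrier at ωB97M-V/def2-TZVP within 0.8 kcal/mol of its barrier at M06-2X/def2-TZVP plus the class's median: of the steps counted, eight of ten or more bear that out. Taken as it is, this step's barrier at M06-2X/def2-TZVP misses the one at ωB97M-V/def2-TZVP by 2.2 kcal/mol; once the median is added the distance is 0.7 kcal/mol (the sum: 52.5 kcal/mol): within the allowance. This step is one of the 193 steps counted.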